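Start with the bonds you have to make and break in `c1coc([C:8]2=[CH:7][CH:2]=[CH:5]C[CH2:6]2)c1>>c1coc([C:8]2=[CH:6]C[CH2:5][CH:2]=[CH:7]2)c1`: H6-C5 forms and H6-C6 breaks. The step drawn here, read from left to right, is a [1,5]-sigmatropic hydrogen shift.

What are you looking at on the left of the arrow? The reactant is a cyclohexadiene with a furan ring as its one substituent. Walk round the carbocycle and you meet C8, C7, C2, C5, an unlabelled methylene carbon and C6, six carbons in all, and then you are back at C8. The two double bonds as drawn are C8-C7 and C2-C5, and the single bond C7-C2 joins them. What sits at the atoms that react? C6 is a methylene carbon, and H6 is one of its two hydrogens. C7, C2 and C5 each bear one hydrogen. C8 bears no hydrogen: the furan ring is bonded to it through the carbon next to the furan oxygen. Now trace the path of H6 through the drawing. C6, C8, C7, C2 and C5 make an unbroken chain of five carbons, with H6 on one end of it and its new place on the other. The unlabelled methylene carbon is bonded to both C5 and C6, and none of its bonds changes.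

What is new in the product? C6-C8 rises to a double bond and C7-C2 rises to a double bond, and C8-C7 and C2-C5 each drop to a single bond. You again have a cyclohexadiene, in which C6 now bears one hydrogen and C5 bears two, with the furan ring on C8.

Geometries from B3LYP-D3(BJ)/def2-SVP; on them electronic energies in the gas phase, barriers from the reactant at its lowest located minimum. At B3LYP-D3(BJ)/def2-SVP this step's barrier is 45.1 kcal/mol, at B3LYP-D3(BJ)/def2-TZVP 46.0 kcal/mol: a move by +0.9 kcal/mol. Over 502 steps of the class, computed alike, that change has a median of +1.4 kcal/mol; its middle eight tenths run from +0.7 kcal/mol to +1.9 kcal/mol: this step lies inside that span. What to allow for on a next step of this class computed alike: 0.7 kcal/mol around the barrier at B3LYP-D3(BJ)/def2-SVP with the class's median added, as in eight of ten or more of these steps. For this step too the sum came within the allowance: 46.5 kcal/mol, 0.5 kcal/mol from its barrier at B3LYP-D3(BJ)/def2-TZVP.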